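`C/[N:9]=[N+:2](\C)[N-:3]C(=O)C(F)(F)F.C/[CH:1]=[CH:4]/[N+](=O)[O-]`

What does replacing a methyl group by a nitro group on C4 actually change in this ring closure? The nitro member is the step `C/[N:9]=[N+:2](\C)[N-:3]C(=O)C(F)(F)F.C/[CH:1]=[CH:4]/[N+](=O)[O-]>>C[N:9]1[N:2](C)[N:3](C(=O)C(F)(F)F)[C@@H:1](C)[C@@H:4]1[N+](=O)[O-]`. The methyl member keeps the same nitrogen partner and takes `C/C=C/C` as its alkene: `C/[N:9]=[N+:2](\C)[N-:3]C(=O)C(F)(F)F.C/[CH:4]=[CH:1]/C>>C[N:9]1[N:2](C)[N:3](C(=O)C(F)(F)F)[C@H:1](C)[C@H:4]1C`. Read the drawings closely. N9 bonds to C4 and N3 bonds to C1, so two bonds form and a ring of five atoms closes. C1 bears a methyl group in both members. Only C4 differs, and the varied group stands directly on an atom that gains a bond.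

That much is drawing, and the drawing settles nothing about energy. Four things have to be known. How high is each barrier? How long is each new bond at the transition state? What charge sits on each reacting atom? Where does each step end?

The barrier needs a convention before it means anything: what follows is electronic energy at ωB97M-V/def2-TZVP on geometries from B3LYP-D3(BJ)/def2-SVP in the gas phase wherever nothing else is named, with each barrier counted from the separated molecules. With that fixed, from the methyl member to the nitro member the barrier in electronic energy above the separated molecules at ωB97M-V/def2-TZVP//B3LYP-D3(BJ)/def2-SVP in the gas phase goes down by 2.8 kcal/mol, from 11.3 kcal/mol to 8.5 kcal/mol. A barrier alone leaves the structures unexamined. For those, the terms must be fixed as well: charges are IAO charges and bond orders are Wiberg bond orders in the IAO basis, at B3LYP-D3(BJ)/def2-SVP. Where on the path does each transition state stand? The transition state is early in both members.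

Which bond is worth asking about? The varied group stands on C4. The next bond to ask about is N9-C4. How long is it in each member? N9-C4 at the transition state of the nitro member, 2.21 Å, is longer than that bond at the transition state of the methyl member, 2.09 Å. Then comes N3-C1, at the other alkene carbon: N3-C1 at the transition state of the methyl member, 2.16 Å, is longer than that bond at the transition state of the nitro member, 2.02 Å. Inside each member the two distances can be compared directly. N3-C1 at the transition state of the methyl member, 2.16 Å, is longer than N9-C4, 2.09 Å, whereas N3-C1 at the transition state of the nitro member, 2.02 Å, is shorter than N9-C4, 2.21 Å.

Do the charges on the reacting atoms differ as well? At the two carbons, the charge on C4 at the transition state of the nitro member, -0.13 e, is more negative than that at the transition state of the methyl member, -0.10 e, and the charge on C1 at the transition state of the nitro member, -0.05 e, is more positive than that at the transition state of the methyl member, -0.09 e. At N9, the charge on N9 at the transition state of the nitro member, -0.16 e, is more positive than that at the transition state of the methyl member, -0.20 e. At N3, the charge on N3 at the transition state of the methyl member, -0.25 e, and that at the transition state of the nitro member, -0.24 e, are about the same.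

Where does each step end? The reaction energy in electronic energy between the separate, relaxed molecules of the two sides at ωB97M-V/def2-TZVP//B3LYP-D3(BJ)/def2-SVP in the gas phase for the methyl member, -46.0 kcal/mol, and that for the nitro member, -45.3 kcal/mol, are about the same. Is the barrier gap tied to one method? In the calculation, the barrier in electronic energy above the separated molecules at B3LYP-D3(BJ)/def2-SVP in the gas phase for the methyl member, 3.9 kcal/mol, is higher than that for the nitro member, 0.9 kcal/mol.

And the barrier and the N3-C1 distance at the transition state?

In this pair the lower barrier in electronic energy above the separated molecules at ωB97M-V/def2-TZVP//B3LYP-D3(BJ)/def2-SVP in the gas phase goes with the shorter N3-C1 distance at the transition state. Where a member can go endo or exo, its exo transition state is the one taken; the endo paths are not compared here.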